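Here is today's case, and I want you to read it from the structures alone: `CC(C)O[C:1](=[O:2])[CH:6]=[C:7]=[O:3].Cl[C:8]#[CH:9]>>CC(C)O[c:1]1[o:2][c:8](Cl)[cH:9][c:7](=[O:3])[cH:6]1`. The forecaster reasoned that the central ketene carbon C7 should be the electrophilic end of the molecule on the left. And the alkyne? The forecaster reasoned that the chlorine on C8 should donate lone-pair density onto the remote carbon C9. That would make C9 the nucleophilic end. The forecaster concluded that C7-C9 should form well ahead of O2-C8.

What of the oxygen end? The forecaster judged O2 a weak nucleophile because its donation would be shared with the isopropoxy oxygen. It took C8 to be the more electron-rich alkyne carbon, probably mistakenly, since the chlorine should make C9 the richer one, and it expected the second bond to be only beginning at the saddle point. The forecaster expected C7-C9 to be the shorter distance there and O2-C8 the longer one.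

How high should the barrier be? The forecaster reasoned that bending the linear alkyne should push the barrier up and that the reactive ketene carbon should pull it back. And the look of the transition state? The forecaster concluded from the leading bond and the lagging bond together that the transition state should be central overall.

Now leave the forecast and read the drawing itself. The step drawn here, read from left to right, is a [4+2] cycloaddition of an alpha-oxoketene with an alkyne to a 4H-pyran-4-one. Partner A is `CC(C)O[C:1](=[O:2])[CH:6]=[C:7]=[O:3]`, which bears C1, O2, O3, C6 and C7, and partner B is `[CH:9]#[C:8]Cl`, which bears C8 and C9. Two bonds form in this step, O2-C8 and C7-C9. The product is a six-membered ring that carries the chlorine and the isopropoxy group.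

What does the calculation say? The path runs in one stage, and the saddle point carries a single imaginary frequency of 423i cm-1. Start with the oxygen end. The optimised structure has O2-C8 measuring 2.26 Å at the transition state. The forecast of 2.60 Å for O2-C8 came out 0.34 Å too long. Now look at the carbon end, where you find C7-C9 measuring 2.03 Å. The forecast of 2.10 Å for C7-C9 came out 0.07 Å too long, which counts as a hit.

How far have these bonds come? By bond order is meant the Wiberg bond order in the IAO basis, by charge the IAO charge. At the saddle point you read a bond order of 0.14 for O2-C8 at the transition state and a bond order of 0.37 for C7-C9. Within the old skeleton you find a bond order of 1.16 for C1-C6, a bond order of 1.47 for C6-C7 and a bond order of 2.40 for C8-C9. O2-C8 stands at 14% of its change in bond order, and C7-C9 stands at 35% of its change in bond order. The two forming bonds have made 24% of their change in bond order on average. The blind forecast that the transition state would be central does not hold: the saddle point is early.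

Which way does charge travel between the two molecules? Begin with the orbitals: the gap from the HOMO of partner B to the LUMO of partner A at B3LYP-D3(BJ)/def2-SVP, 5.9 eV, is smaller than the gap from the HOMO of partner A to the LUMO of partner B at B3LYP-D3(BJ)/def2-SVP, 8.2 eV. Partner B has given up 0.17 e of charge at the transition state, and partner A has taken up 0.17 e of charge at the transition state.

Now you are ready for the energies. The level is B3LYP-D3(BJ)/def2-SVP in the gas phase and the energies are given in electronic energy with zero-point energy, unless something else is named; a barrier is counted from the complex of the two partners. The step as a whole comes with a -45.1 kcal/mol reaction energy in electronic energy with zero-point energy between the minima at the two ends of the path at B3LYP-D3(BJ)/def2-SVP in the gas phase. Which partner pays more to reach the saddle point? The electronic distortion energy of partner A at B3LYP-D3(BJ)/def2-SVP in the gas phase, 18.2 kcal/mol, is larger than that of partner B, 12.0 kcal/mol. Against that cost stands an electronic interaction energy of -12.8 kcal/mol between the two distorted partners at the transition state at B3LYP-D3(BJ)/def2-SVP in the gas phase.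

So how high is the barrier from the complex? On the same geometries, one functional gives a 27.8 kcal/mol barrier in electronic energy with zero-point energy above the complex of the two partners at M06-2X/def2-TZVP//B3LYP-D3(BJ)/def2-SVP in the gas phase. A second one gives a 27.2 kcal/mol barrier in electronic energy with zero-point energy above the complex of the two partners at ωB97M-V/def2-TZVP//B3LYP-D3(BJ)/def2-SVP in the gas phase. Then comes an 18.7 kcal/mol barrier in electronic energy with zero-point energy above the complex of the two partners at B3LYP-D3(BJ)/6-31G(d)//B3LYP-D3(BJ)/def2-SVP in the gas phase. Last stands a 20.7 kcal/mol barrier in electronic energy with zero-point energy above the complex of the two partners at B3LYP-D3(BJ)/def2-SVP in the gas phase. The blind forecast of 22.0 kcal/mol for the barrier in electronic energy with zero-point energy above the complex of the two partners at B3LYP-D3(BJ)/def2-SVP in the gas phase came out 1.3 kcal/mol too high, which counts as a hit.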